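The forecaster could see two drawn molecules, the bonds that change, the level and the medium. It could see no number from the calculation: no energy, no length, no charge. The drawing it had was `[N-:4]=[N+:3]=[O:5].c1cncc([C:6]#[CH:9])c1>>c1cncc(-[c:6]2[n:4][n:3][o:5][cH:9]2)c1`. The step drawn here, read from left to right, is a 1,3-dipolar cycloaddition of nitrous oxide to an alkyne. Partner A is `[N-:4]=[N+:3]=[O:5]`, which bears N3, N4 and O5, and partner B is `[CH:9]#[C:6]c1cccnc1`, which bears C6 and C9.

Anyone can read the basics off that drawing. Partner A is a chain of three atoms with N3 in the middle, N4 at one end and O5 at the other. As drawn, N4 bears the negative charge and N3 the positive one. In partner B a triple bond joins C6 and C9. C6 carries the six-membered ring with its one nitrogen, and C9 carries a single hydrogen. Two new bonds are drawn, N4-C6 and O5-C9. They close a ring of five atoms: C6, N4, N3, O5 and C9. The six-membered ring stays on C6 as a substituent.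

The forecaster reasoned that partner A would be very stable and that both of its ends would be weak nucleophiles. It thought the frontier orbitals of partner A would lie low in energy and pair poorly with those of the alkyne. It expected that the triple bond would have to bend strongly on the way to the ring. The forecaster concluded that the climb should be hard, and it set down a figure for the barrier. The forecaster argued that N4 would be the better nucleophilic end (probably a mistake, since in nitrous oxide that role usually falls to the oxygen), so N4-C6 should be the stronger contact at the saddle point. It reasoned that oxygen would be hard and poorly polarizable, so O5-C9 should sit at a longer distance. It expected a clear gap between the two lengths. The forecaster expected the step to release a moderate amount of energy, and it concluded that the transition state should be central.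

Now the structure from the calculation. The saddle point on the path has a single imaginary frequency of 485i cm-1, and along the path the bonds change in one stage. N4-C6 makes up 54% of the stretching of the two forming bonds in the imaginary mode, and O5-C9 makes up 46% of the stretching of the two forming bonds in the imaginary mode.

How long are the new bonds at that point? Start with the nitrogen end. The finished ring has an N4-C6 distance of 1.38 Å at the product end of the path, and the transition state has an N4-C6 distance of 2.08 Å at the transition state. The forecast of 2.05 Å for N4-C6 is 0.03 Å shorter than the calculated value and counts as a hit. Then the oxygen end. Here the ring ends up with an O5-C9 distance of 1.33 Å at the product end of the path, and the transition state carries an O5-C9 distance of 2.10 Å at the transition state. The forecast of 2.35 Å for O5-C9 is 0.25 Å longer than the calculated value.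

Next comes the bonding itself. For these numbers, charges are IAO charges and bond orders are Wiberg bond orders in the IAO basis, at B3LYP-D3(BJ)/def2-SVP. The saddle point holds N4-C6 with a bond order of 0.35 at the transition state and O5-C9 with a bond order of 0.30. The old bonds of the two partners appear as O5-N3 with a bond order of 1.43, N3-N4 with a bond order of 2.14 and C9-C6 with a bond order of 2.42. Read as progress, N4-C6 stands at 29% of its change in bond order, and O5-C9 stands at 25% of its change in bond order. The two forming bonds have made 27% of their change in bond order on average. N4-C6 and O5-C9 are about equally far along at the transition state, with a synchronicity of 0.92 at the transition state. The blind forecast that the transition state would be central does not hold: the saddle point is early.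

What has moved between the partners by this point? Partner A has taken up 0.08 e of charge at the transition state, and partner B has given up 0.08 e of charge at the transition state. The alkyne end that carries the hydrogen goes from -0.22 e on C9 at the reactant end of the path to -0.15 e on C9 at the transition state.

What remains is the cost, the figure a synthetic chemist looks for in any such study. Here the level is ωB97M-V/def2-TZVP//B3LYP-D3(BJ)/def2-SVP in the gas phase, energies are told in electronic energy and a barrier is measured from the complex of the two partners, save where something else is named. Across the whole path the calculation has a -42.4 kcal/mol reaction energy at ωB97M-V/def2-TZVP//B3LYP-D3(BJ)/def2-SVP in the gas phase, in electronic energy, between the minima at the two ends of the path. The bookkeeping for the climb splits it into the bending of each partner and the attraction between the bent partners. The 29.1 kcal/mol of electronic energy to distort partner A, the 10.8 kcal/mol of electronic energy to distort partner B and the electronic interaction energy of -15.8 kcal/mol between them add up to the barrier of 24.1 kcal/mol in electronic energy above the separated molecules at B3LYP-D3(BJ)/def2-SVP in the gas phase. The final figure for the climb is a 32.0 kcal/mol barrier at ωB97M-V/def2-TZVP//B3LYP-D3(BJ)/def2-SVP in the gas phase, in electronic energy, above the complex of the two partners. The blind forecast of 31.0 kcal/mol for the barrier in electronic energy above the complex of the two partners at ωB97M-V/def2-TZVP//B3LYP-D3(BJ)/def2-SVP in the gas phase lies 1.0 kcal/mol under the calculated value and counts as a hit.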